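In `O1O[C:4]1([OH:8])[CH:1]=[CH2:9]` the carbon C4 belongs to a three-membered ring with two oxygen atoms. The same carbon carries the hydroxyl oxygen O8 and the vinyl group, whose inner carbon is C1 and whose methylene end is C9. O8 and C9 therefore sit at the two ends of a three-carbon chain, C4, C1, C9.

What has to change to reach `O1O[C:4]1=[CH:1][CH2:9][OH:8]`? The hydroxyl group moves along the chain. C4-O8 breaks and C9-O8 forms. In the carbon chain, C9-C1 drops to a single bond and C4-C1 rises to a double bond, so that the double bond now stands directly at the small ring. The two ring oxygens keep their places in both drawings.

What shape does the passage take? At the saddle point the reacting atoms C4, C1, C9 and O8 form a ring of four atoms. The saddle point and the minima on both sides of it were optimised at B3LYP-D3(BJ)/def2-SVP in the gas phase. The other two levels are single points on those same structures.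

Two things are open. How high is the barrier for carrying the hydroxyl group across? How does that number differ once the same structures are evaluated at another level?

A convention is needed ahead of any energy: energies are given in electronic energy at B3LYP-D3(BJ)/def2-SVP in the gas phase, unless something else is named, and a barrier is counted from the minimum at the reactant end of the path.

The nearest relative of the geometry's own level comes next in the order of names. For this saddle point, going from B3LYP-D3(BJ)/def2-SVP to B3LYP/def2-SVP//B3LYP-D3(BJ)/def2-SVP, in electronic energy in the gas phase, moves the barrier, counted from the minimum at the reactant end of the path, by 0.1 kcal/mol, which counts as about the same.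

Then comes the level with another name and another basis set. Here going from B3LYP-D3(BJ)/def2-SVP to ωB97M-V/def2-TZVP//B3LYP-D3(BJ)/def2-SVP, in electronic energy in the gas phase, moves the barrier, counted from the minimum at the reactant end of the path, by 0.2 kcal/mol, which counts as about the same.

With the shifts told, the heights themselves can be set out in the same order of levels. For the migration of O8 from C4 to C9, the barrier in electronic energy above the minimum at the reactant end of the path in the gas phase, always with the saddle point and the minima on both sides as optimised at B3LYP-D3(BJ)/def2-SVP, comes to 85.9 kcal/mol at B3LYP-D3(BJ)/def2-SVP, 86.0 kcal/mol at B3LYP/def2-SVP and 86.1 kcal/mol at ωB97M-V/def2-TZVP.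

And what separates the two ends of the path? At the geometry's own level the calculation finds a 26.2 kcal/mol reaction energy in electronic energy between the minima at the two ends of the path at B3LYP-D3(BJ)/def2-SVP in the gas phase. The first single point yields a 26.0 kcal/mol reaction energy in electronic energy between the minima at the two ends of the path at B3LYP/def2-SVP//B3LYP-D3(BJ)/def2-SVP in the gas phase. The last level of the series comes out with a 25.6 kcal/mol reaction energy in electronic energy between the minima at the two ends of the path at ωB97M-V/def2-TZVP//B3LYP-D3(BJ)/def2-SVP in the gas phase.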